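`[H]/N=C\[N:2](N)[CH2:7][CH3:5]`

Which bonds have to be made and broken among the named atoms C5, C7 and H7 in `[H]/N=C\[N:2](N)[CH2:7][CH3:5]>>[H]/N=C\[N+:2](N)=[C-:7]\[H].[CH4:5]`? What changes in this step is this: a carbon-hydrogen bond forms, a carbon-carbon bond breaks, a carbon-hydrogen bond breaks and a carbon-nitrogen single bond becomes a double bond; the class of this step holds steps that start from one molecule, taken from two public data sets and computed anew, that share one pattern of such changes with it. Of a structure only the changing bonds, and which of them have an atom in common, decide on membership; 10 non-hydrogen atoms is the largest member's size.

What is the reactant? `[H]/N=C\[N:2](N)[CH2:7][CH3:5]` is one open-chain molecule built around the nitrogen N2. Three groups stand on N2: an amino group, an ethyl group, and a carbon that bears one hydrogen and is double-bonded to a nitrogen that also bears one hydrogen.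

Where in this molecule does the change take place? It takes place in the ethyl group. C7 is the methylene carbon of that group, bonded to N2, and carries H7 and a second hydrogen. C5 is the methyl carbon, bonded to C7, and carries three hydrogens.

What happens to H7 and C5? C7-H7 breaks and C5-H7 forms, and C7-C5 breaks in the same step. At the saddle point C5, C7 and H7 form a ring of three atoms, and N2 lies outside that ring.

What is new in the products? One product is methane, `[CH4:5]`, in which C5 bears four hydrogens. In the other, `[H]/[C-:7]=[N+:2](N)/C=N\[H]`, C7-N2 rises to a double bond; C7 now bears one hydrogen and a formal negative charge, and N2 a formal positive charge.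

Geometries from B3LYP-D3(BJ)/def2-SVP; on them electronic energies in the gas phase, barriers from the minimum at the reactant end of the path. Between M06-2X/def2-TZVP and ωB97M-V/def2-TZVP this step's barrier moves by -0.6 kcal/mol: from 83.7 kcal/mol to 83.1 kcal/mol. Among the 94 steps of its class computed alike the median move is -0.3 kcal/mol; between -1.1 kcal/mol and +1.1 kcal/mol lie eight of ten: this step lies inside that span. In the median the class hardly moves, by -0.3 kcal/mol: what matters is the allowance; for a next step computed alike expect the barrier at ωB97M-V/def2-TZVP within 1.4 kcal/mol of its barrier at M06-2X/def2-TZVP plus the class's median: the sum lay that near in eight of ten or more of the steps counted. Left as it stands, this step's 83.7 kcal/mol at M06-2X/def2-TZVP lies 0.6 kcal/mol from its barrier at ωB97M-V/def2-TZVP; the sum with the median, 83.4 kcal/mol, is 0.3 kcal/mol off, within the allowance. The 94 steps counted include this step.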